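At the reactant end of the path the molecule is `C[N+:6]([B-:5](F)(F)[CH2:1][C:2](c1cccc(Cl)c1)=[CH2:7])=[CH2:3]`. B5 carries the formal negative charge, two fluorines, C1 and N6. N6 carries the formal positive charge, a methyl group and a double bond to the methylene end C3. C1 is a methylene group joined to C2, and C2 bears the chlorophenyl ring and a double bond to another methylene end, C7. C3 and C7 are unbonded in this drawing.

The drawing at the other end of the path is `C[N:6]([B:5](F)F)[CH2:3][CH2:7][C:2](c1cccc(Cl)c1)=[CH2:1]`. There N6 carries the methyl group, B5 and C3, while B5 holds the two fluorines and N6, and the formal charges are gone. C3 is joined to C7, C7 to C2, and C2 has its double bond to C1, which is now the methylene end. The chlorophenyl ring stays on C2 in both drawings.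

The step drawn here, read from left to right, is a transfer of the allyl group from boron to the imine carbon within the adduct of an allylborane with an imine, over a ring of six, giving an aminoborane.

Read against each other, the two drawings call for these changes: C7-C3 forms, C1-B5 breaks, C2-C1 rises to a double bond, C7-C2 drops to a single bond, and N6-C3 drops to a single bond.

Numbers enter from here on. Here the level is B3LYP-D3(BJ)/def2-SVP in the gas phase, energies are told in electronic energy and a barrier is measured from the minimum at the reactant end of the path, save where something else is named. Bond orders are Wiberg bond orders in the IAO basis.

Where do C7-C3 and C1-B5 stand at the opening of the path? The point at 1% of the stretch of the path in which the bonds change has an electronic energy at B3LYP-D3(BJ)/def2-SVP in the gas phase of 3.6 kcal/mol above the minimum at the reactant end of the path, with 2.78 Å for C7-C3 (bond order 0.05), 1.67 Å for C1-B5 (0.83).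

How high is the climb? The path's own barrier comes out as an 11.1 kcal/mol barrier at B3LYP-D3(BJ)/def2-SVP in the gas phase, in electronic energy, above the minimum at the reactant end of the path. Beside it stands a 15.5 kcal/mol barrier at ωB97M-V/def2-TZVP//B3LYP-D3(BJ)/def2-SVP in the gas phase, in electronic energy, above the minimum at the reactant end of the path.

Where does the transition state lie? The transition state comes at 45% of the stretch of the path in which the bonds change. At that saddle point the reacting atoms form a ring of six in the boat shape.

How far have the forming and breaking bonds changed at the transition state? At the transition state the two forming and breaking bonds stand, on average, at 40% of their change in bond order; under 40% counts as early and over 60% as late, so it is central; the per cent of the stretch measures something else, the place on the way. The path has a single stage.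

And where do C7-C3 and C1-B5 stand at the close of the stretch in which the bonds change? The point at 99% of the stretch of the path in which the bonds change has an electronic energy at B3LYP-D3(BJ)/def2-SVP in the gas phase of 14.4 kcal/mol below the minimum at the reactant end of the path, with 1.59 Å for C7-C3 (bond order 0.95), 2.56 Å for C1-B5 (0.06). From the point at 99% of that stretch the energy has 11.7 kcal/mol yet to fall to the minimum at the product end of the path. The step comes out with a reaction energy of -26.1 kcal/mol at B3LYP-D3(BJ)/def2-SVP in the gas phase, in electronic energy, between the minima at the two ends of the path.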